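In `C[BH-:6](C)[N+:2](c1ccccc1)=[CH2:5]>>C[B:6](C)[N:2](c1ccccc1)[CH3:5]`, the boron atom B6 bears two methyl groups and the hydrogen H6, and the nitrogen atom N2 bonded to it bears a phenyl group. The step drawn here, read from left to right, is a hydride shift from boron to carbon in the Lewis adduct of a borane and an imine. The step starts from the Lewis adduct of the borane and the imine, and the B-N bond stays; the saddle point and the path are computed here for that adduct alone, in the gas phase. On the left, B6 has four neighbours, namely the two methyl carbons, H6 and N2, and it carries a formal negative charge. N2 carries a formal positive charge and has three neighbours: B6, a carbon of the phenyl group and C5, to which it is drawn with a double bond. C5 is a methylene carbon, bonded to two hydrogens and to N2. The bond B6-H6 breaks, H6 passes to C5, and the new bond H6-C5 forms. C5-N2 drops to a single bond, and C5 stands on the right as a methyl group on N2, with three hydrogens. Neither formal charge remains on the right: B6 has three neighbours, the two methyl carbons and N2, and N2 is drawn with three single bonds. Barriers are told in electronic energy, at B3LYP-D3(BJ)/def2-SVP; each barrier stands above the reactant at its lowest located minimum; the structures are the gas-phase ones throughout, and a solvent model is laid on them in single-point calculations. This step's barrier stands at 25.3 kcal/mol in the gas phase and at 27.3 kcal/mol in a conductor-like polarizable continuum model of acetonitrile, a shift of +2.0 kcal/mol with the change of medium. With 108 steps of this class counted, the shifts centre on a median of +2.7 kcal/mol, with eight of ten inside +1.9 kcal/mol to +3.3 kcal/mol; this step is one of the counted; it lies within that span. For a further step that belongs to this class, add 2.7 kcal/mol to the value in the gas phase, and the result estimates that step's barrier in the conductor-like model of acetonitrile; the margin that goes with the estimate is 0.8 kcal/mol (so far does the span reach from its median); the margin speaks of the shift alone and leaves open whether the continuum model is right. With this step's own numbers the rule reads 25.3 kcal/mol plus 2.7 kcal/mol, or 28.0 kcal/mol, and the calculation in the conductor-like model of acetonitrile has 27.3 kcal/mol, so that 0.7 kcal/mol lies between the two, inside the margin; with nothing added the gap would be 2.0 kcal/mol.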